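`O=[C:3]1[CH2:1][CH:9]=[C:4](c2ccccc2F)[CH2:2][O:8]1`

C4 carries the one substituent on the ring of `O=[C:3]1[CH2:1][CH:9]=[C:4](c2ccccc2F)[CH2:2][O:8]1`, a phenyl group with a single fluorine on the aromatic carbon next to the point of attachment. The other reacting atoms carry hydrogen or oxygen alone: C1 and C2 are methylene carbons, C9 bears one hydrogen, and C3 is the carbonyl carbon of an ester group, with its doubly bonded oxygen outside the ring and O8 as the ester oxygen inside it.

The starting material is a six-membered ring of five carbons and one oxygen. Going round it from the carbonyl carbon, C3 is bonded to C1, C1 to C9, C9 by the double bond to C4, C4 to C2, C2 to O8, and O8 back to C3. C1 therefore stands between the carbonyl carbon and the alkene, while C2 stands between the aryl-bearing carbon and the ester oxygen.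

The ring comes apart in this reaction: C1-C3 breaks, C2-O8 breaks, O8-C3 rises to a double bond, C1-C9 and C4-C2 each rise to a double bond, and C9-C4 drops to a single bond. Two molecules come out of the one ring. C3 leaves with O8 and the carbonyl oxygen as carbon dioxide, `O=C=O`, which takes away the whole ester group. The four carbons C2, C4, C9 and C1 remain as an open chain, the diene `[CH2:1]=[CH:9][C:4](=[CH2:2])c1ccccc1F`, with C1 and C2 as its two methylene ends. No hydrogen moves: C1 and C2 keep two each, and C9 keeps one. The fluorophenyl group stays on C4, now an inner carbon of the diene, and the fluorine stays on the same aromatic carbon.

34 reactions that we have computed ourselves make up a card of this reaction's class: each, as drawn, a retro-hetero-Diels-Alder loss of carbon dioxide from a 3,6-dihydro-2-pyranone to a diene, each with a path that joins its two ends; all of them start from a 3,6-dihydro-2-pyranone with a group at position 5. At ωB97M-V/def2-TZVP//B3LYP-D3(BJ)/def2-SVP in the gas phase, all energies are electronic; a barrier counts from the minimum at the reactant end of the path. Eight of ten barriers of the card lie between 44.6 kcal/mol and 47.2 kcal/mol; the median is 46.3 kcal/mol. As an estimate for a member left out, the median of the others has a mean absolute error of 0.8 kcal/mol; for 85% of the members it lies within two kcal/mol. The card's estimate for this reaction, made without it, comes to 46.3 kcal/mol. Computed for this reaction itself, the barrier is 46.7 kcal/mol. Among the card's barriers this one lies inside the span that holds eight of ten. The estimate came out 0.4 kcal/mol too low, a miss about as large as the card's mean error of 0.8 kcal/mol. At the saddle point, for C1-C3 the card's middle eight tenths run from 1.77 Å to 1.82 Å, the card's estimate is 1.79 Å, the calculated length 1.80 Å; for C2-O8 the card's middle eight tenths run from 2.13 Å to 2.18 Å, the card's estimate is 2.16 Å, the calculated length 2.18 Å. The saddle point is central, judged by how far the bond changes have come.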